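In `C[C@H:1]1C[C@H:2]1[CH2:4][CH:9]=O>>C[C@@H:1](C[CH:2]=[CH2:4])[CH:9]=O`, one bond has to be made: C1-C9 forms. Two bonds have to go: C1-C2 breaks, and C4-C9 breaks. Its class: steps of two public data sets, computed anew, in which bonds between the same elements form, break and change their order in the same pattern. The reactant `C[C@H:1]1C[C@H:2]1[CH2:4][CH:9]=O` is an aldehyde built on a cyclopropane. Its three-membered ring consists of C1, C2 and an unlabelled methylene carbon. C1 carries a methyl group and one hydrogen. C2 carries one hydrogen and, outside the ring, the methylene carbon C4. C4 is joined in turn to the aldehyde carbon C9, which carries one hydrogen and a double bond to oxygen. Both C1 and C2 are stereocentres as drawn. The reacting atoms make a chain as drawn, running from C1 through C2 and C4 to C9, and the new bond C1-C9 joins the two ends of that chain. C1-C2 is a ring bond, so its breaking opens the cyclopropane, and the unlabelled methylene carbon stays bonded to both C1 and C2. With C4-C9 broken, the aldehyde carbon C9 parts from C4 and is attached to C1. No bond to hydrogen forms or breaks in this step, and the carbon-oxygen double bond at C9 is drawn alike on both sides. At the saddle point the reacting atoms form a ring of four atoms. The product is `[CH2:4]=[CH:2]C[C@H:1](C)[CH:9]=O`, an open-chain aldehyde. In it, C1 bears the aldehyde group beside its methyl group and its one hydrogen, and stands as the one stereocentre as drawn. C2-C4 rises to a double bond, which makes C4 a methylene end and leaves one hydrogen on C2. Both barriers are electronic energies in the gas phase, counted from the minimum at the reactant end of the path, on geometries from B3LYP-D3(BJ)/def2-SVP. The barrier of this step: 71.5 kcal/mol at M06-2X/def2-TZVP; 70.9 kcal/mol at ωB97M-V/def2-TZVP; the move, -0.6 kcal/mol. In its class, 413 steps computed alike, the same change comes to +0.6 kcal/mol in the median and to between -0.9 kcal/mol and +1.7 kcal/mol in eight of ten: this step lies inside that span. For a next step of this class computed alike: add the class's median to the barrier at M06-2X/def2-TZVP and allow for 1.5 kcal/mol: in eight of ten or more of these steps the sum lay that near the barrier at ωB97M-V/def2-TZVP. This step's own sum, 72.1 kcal/mol, misses its barrier at ωB97M-V/def2-TZVP by 1.2 kcal/mol: within the allowance; taken as it is, the barrier at M06-2X/def2-TZVP misses that at ωB97M-V/def2-TZVP by 0.6 kcal/mol; this step is itself among the 413 steps counted.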